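`COC(=O)OC[C:2]#[CH:3].C[S:7][OH:8]`

Two bonds have to be made, C2-H8 and C3-S7, and one has to be broken, O8-H8, in this reaction: `COC(=O)OC[C:2]#[CH:3].C[S:7][OH:8]>>COC(=O)OC/[CH:2]=[CH:3]/[S@:7](C)=[O:8]`. The step drawn here, read from left to right, is a syn addition of a sulfenic acid to an alkyne over five centres, giving the vinyl sulfoxide. The alkyne `[CH:3]#[C:2]COC(=O)OC` is a terminal one. Its end carbon C3 carries a hydrogen, and its inner carbon C2 carries a methylene group, which is tied through oxygen to a methyl carbonate. The partner `C[S:7][OH:8]` is the sulfenic acid: S7 bears a methyl group and is joined to O8, and O8 bears H8. In the product `COC(=O)OC/[CH:2]=[CH:3]/[S@:7](C)=[O:8]`, C2-C3 is a double bond where the alkyne had a triple bond, and S7-O8 is a double bond where the sulfenic acid had a single bond. C2 now bears the former H8 and the methylene group, C3 bears its own hydrogen and S7, and S7 bears the methyl group and a sulfoxide oxygen, O8. The methylene group and S7 are drawn trans across the new double bond. Electronic energies in the gas phase, barriers from the separated molecules; both levels on geometries from B3LYP-D3(BJ)/def2-SVP. 5.3 kcal/mol at B3LYP-D3(BJ)/def2-SVP, 11.0 kcal/mol at ωB97M-V/def2-TZVP: this step's barrier moves by +5.7 kcal/mol between the two. Computed alike, 338 steps of its class show a median move of +6.1 kcal/mol; eight of ten are found in the span from +5.4 kcal/mol to +6.8 kcal/mol: this step lies inside that span. For a next step computed alike expect the barrier at ωB97M-V/def2-TZVP within 0.7 kcal/mol of its barrier at B3LYP-D3(BJ)/def2-SVP plus the class's median: among the steps counted the allowance covered eight of ten or more. This step's own barriers, 5.3 kcal/mol at B3LYP-D3(BJ)/def2-SVP and 11.0 kcal/mol at ωB97M-V/def2-TZVP, differ by 5.7 kcal/mol; with the median added the sum reads 11.4 kcal/mol and misses by 0.4 kcal/mol: within the allowance. The 338 steps counted include this step.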